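`C1CC1[CH2:4][OH:3].CC/[CH:2]=[N:9]/C>>C1CC1[CH:4]=[O:3].CC[CH2:2][NH:9]C`

`FC(F)[CH2:4][OH:3].CC/[CH:2]=[N:9]/C>>FC(F)[CH:4]=[O:3].CC[CH2:2][NH:9]C`

Read from left to right, both reactions drawn here are of one class: each is an uncatalysed transfer of two hydrogens from an alcohol to an imine.

What stays the same in both reactions: the imine, and the working end of the alcohol. The imine has C2 double-bonded to N9, with an ethyl group on C2 and a methyl group on N9. Each alcohol is primary: O3 carries H3 and sits on C4, and C4 carries two hydrogens, one of them named H4. Two bonds form and two break, identically in both members: H4-C2 and H3-N9 form, H4-C4 and O3-H3 break. C4-O3 rises to a double bond and C2-N9 drops to a single bond.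

The one changed group sits directly on C4, an atom that gives up a bond to hydrogen. In the cyclopropyl member it is a three-membered carbon ring, joined to C4 through one ring carbon. In the difluoromethyl member it is a carbon bearing two fluorines and one hydrogen. Neither group has a bond that forms or breaks as drawn.

Products: the alcohol side gives an aldehyde, with C4 as the carbonyl carbon, keeping its changed group and one hydrogen. That's cyclopropanecarbaldehyde for the cyclopropyl member and difluoroacetaldehyde for the difluoromethyl member. The imine side gives the same secondary amine in both: N9 carries the former H3, the methyl group and a propyl chain attached through C2, which now holds the former H4.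

The energies at both levels rest on the geometries optimised at B3LYP-D3(BJ)/def2-SVP; both members' barriers are counted from the separated molecules; which barrier is the lower is said only for gaps over 1.0 kcal/mol; the barriers are given in electronic energy, in the gas phase.

The cyclopropyl member comes to a barrier of 19.5 kcal/mol at B3LYP-D3(BJ)/def2-SVP, the difluoromethyl member to one of 16.9 kcal/mol: the two lie 2.6 kcal/mol apart, and the difluoromethyl member has the lower barrier.

At ωB97M-V/def2-TZVP one finds a barrier of 29.2 kcal/mol for the cyclopropyl member and of 27.6 kcal/mol for the difluoromethyl member: the difluoromethyl member has the lower barrier, by 1.6 kcal/mol.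

Going from B3LYP-D3(BJ)/def2-SVP to ωB97M-V/def2-TZVP, the barrier of the cyclopropyl member moves by +9.7 kcal/mol, that of the difluoromethyl member by +10.7 kcal/mol; the difluoromethyl member's barrier less the cyclopropyl member's makes a gap of -2.6 kcal/mol before the change and of -1.6 kcal/mol after, a move of 1.0 kcal/mol.

With 192 pairs of 189 reactions of this class counted, a gap moves by 0.3 kcal/mol in the median where a barrier moves by 11.0 kcal/mol (sizes alone), and by 0.7 kcal/mol or less in eight pairs of ten; of the 103 pairs with a called gap at B3LYP-D3(BJ)/def2-SVP the order is the same at ωB97M-V/def2-TZVP for 89, the other way round for none and too close to call for 14; the class's count takes in this pair too.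

When a further pair of the class is taken up, the gap at B3LYP-D3(BJ)/def2-SVP stands for the gap at ωB97M-V/def2-TZVP, give or take 0.7 kcal/mol in eight cases of ten; a barrier by itself moves by 11.0 kcal/mol in the median, at least twice as far as a gap (0.3 kcal/mol); these numbers leave aside how near either level comes to the truth.

This pair's own move of the gap, 1.0 kcal/mol, lies beyond the 0.7 kcal/mol that covers eight cases of ten; the difluoromethyl member has the lower barrier at B3LYP-D3(BJ)/def2-SVP and at ωB97M-V/def2-TZVP alike: the order holds.

How often such an estimate holds was counted on some computed cases of the class; for further cases it may hold less often.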